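`Cl[C:8]([CH:7]=[C:1]=[O:6])=[O:3].C[C:9](C(F)(F)F)=[O:4]>>C[C@:9]1(C(F)(F)F)[O:3][C:8](Cl)=[CH:7][C:1](=[O:6])[O:4]1`

`Clc1ccc([C:8]([CH:7]=[C:1]=[O:6])=[O:3])cc1.C[C:9](C(F)(F)F)=[O:4]>>C[C@@:9]1(C(F)(F)F)[O:3][C:8](c2ccc(Cl)cc2)=[CH:7][C:1](=[O:6])[O:4]1`

The pair shown is made of two reactions of a single class: each time, from left to right as drawn, a [4+2] cycloaddition of an alpha-oxoketene with a carbonyl compound to a 1,3-dioxin-4-one.

Same in both: the ketone on the left-hand side, with C9 double-bonded to O4 and carrying a methyl and a trifluoromethyl group. Also the same is the reacting chain of the other left-hand molecule: a carbonyl, O3 on C8, joined through C7, which bears one hydrogen, to the ketene end, where C1 is double-bonded to both C7 and O6. The right-hand side of each member is a single molecule. Its core is one six-membered ring holding two oxygen atoms. In ring order, the atoms are C9, O3, C8, C7, C1, O4.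

Two bonds form, the same ones in both members: O3-C9 and C1-O4. As drawn, no bond is broken outright. O3-C8 drops to a single bond, C7-C1 drops to a single bond, C9-O4 drops to a single bond, and C8-C7 rises to a double bond.

The one group changed is the group on C8. In the chloro member it is a chlorine atom bonded straight to C8. In the 4-chlorophenyl member it is a benzene ring bonded to C8 through one ring carbon, with its chlorine atom on the opposite ring carbon, further off from the changing bonds. On both sides the group stands on C8 itself, an atom whose bonds change: the carbonyl carbon on the left, a ring atom on the right.

Only the level changes; the reaction energies stay electronic and in the gas phase; reaction energies are ranked with their signs, the more negative being the lower, and not ranked at 1.0 kcal/mol or less apart; the same structures, those optimised at B3LYP-D3(BJ)/def2-SVP, are used at both levels; either member's reaction energy is a difference between the separate, relaxed molecules of the two sides: right-hand side less left-hand side.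

The chloro member's reaction energy at M06-2X/def2-TZVP amounts to -21.9 kcal/mol, the 4-chlorophenyl member's to -32.3 kcal/mol; the 4-chlorophenyl member's reaction energy is the lower of the two, by 10.4 kcal/mol.

At ωB97M-V/def2-TZVP the chloro member shows a reaction energy of -19.7 kcal/mol, the 4-chlorophenyl member one of -30.4 kcal/mol; the 4-chlorophenyl member's reaction energy is the lower of the two, by 10.7 kcal/mol.

Subtracting the chloro member's reaction energy from the 4-chlorophenyl member's gives the energy of a formal exchange: the 4-chlorophenyl member's reaction forwards, the chloro member's backwards.

The step from M06-2X/def2-TZVP to ωB97M-V/def2-TZVP changes the reaction energy of the chloro member by +2.2 kcal/mol and that of the 4-chlorophenyl member by +1.9 kcal/mol; the difference reads -10.4 kcal/mol at M06-2X/def2-TZVP and -10.7 kcal/mol at ωB97M-V/def2-TZVP and so changes by 0.3 kcal/mol.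

In this class, where 828 pairs of 470 reactions are counted, 0.3 kcal/mol is the median size of a difference's change, 1.9 kcal/mol that of a reaction energy's shift; in eight pairs out of ten the change is 0.5 kcal/mol or less; 571 pairs can be ranked at M06-2X/def2-TZVP, and at ωB97M-V/def2-TZVP the ranking is unchanged in 531, reversed in none and lost, as too close, in 40; the pairs counted for the class include this pair.

If a pair is a new one of this class, estimate the difference at ωB97M-V/def2-TZVP by the one at M06-2X/def2-TZVP; eight times out of ten the two lie within 0.5 kcal/mol; the lower member stays the lower in 531 of 571 pairs that can be ranked; single reaction energies are shifted at least twice as much, 1.9 kcal/mol against 0.3 kcal/mol in the median; what is measured is the change of level, not the error of either level.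

This pair's own difference changes by 0.3 kcal/mol between the two settings, within the rule's 0.5 kcal/mol; the 4-chlorophenyl member stays the lower member, at M06-2X/def2-TZVP and at ωB97M-V/def2-TZVP.

How often such an estimate holds was counted on some computed cases of the class; for further cases it may hold less often.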